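Trust the drawing and nothing else, to begin with: `COC[NH2+:5][BH3-:1].C[CH:8]=[O:7]>>COC[NH:5][BH2:1].C[CH2:8][OH:7]`. On the left, N5 carries a methoxymethyl group, the boron B1, the hydrogen H5 and one further hydrogen, and it bears the formal plus charge. B1 bears the formal minus charge and holds H1 and two further hydrogens. In the partner, C8 carries a methyl group and one hydrogen, and it is doubly bonded to O7. On the right, both formal charges are gone: N5 keeps its methoxymethyl group, B1 and one hydrogen, while the former H5 now sits on O7 and the former H1 on C8. Two bonds form, H5-O7 and H1-C8, and two break, H5-N5 and B1-H1. C8-O7 drops to a single bond.

As drawn, from left to right, this step is a transfer of two hydrogens from an amine borane to a carbonyl group.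

Each of the two hydrogens has to leave one atom and arrive at another: H5 goes from nitrogen to oxygen, H1 from boron to carbon. A drawing says nothing about distances or energies along the way, so the terms of the count come next. The level is B3LYP-D3(BJ)/def2-SVP in the gas phase and the energies are given in electronic energy, unless something else is named; a barrier is counted from the complex of the two partners. Bond orders are Wiberg bond orders in the IAO basis.

Take the two hydrogens at a point of the path: how far does H5 stand from O7 and N5, and H1 from C8 and B1? At 24% of the stretch of the path in which the bonds change the electronic energy at B3LYP-D3(BJ)/def2-SVP in the gas phase is 8.8 kcal/mol above the complex of the two partners, with H5-O7 at 1.52 Å (bond order 0.16), H1-C8 at 1.70 Å (0.18), H5-N5 at 1.06 Å (0.72), B1-H1 at 1.25 Å (0.77). The path runs in one stage.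

Where does the transition state lie? The transition state comes at 39% of the stretch of the path in which the bonds change. How far have the bond changes come at that point, on a sceptic's count? Judged by how far the bond changes have come at the transition state, 36% on average (under 40% early, over 60% late), the transition state is early; the per cent of the stretch says where it lies on the way, which is another measure. And the hydrogen H5, between N5 and O7? At the transition state, H5-O7 and H5-N5 are about equally far along. And H1, between B1 and C8? At the transition state, B1-H1 and H1-C8 are about equally far along.

How high is that saddle point, and does a second level give the same figure? The calculation gives a barrier of 10.8 kcal/mol in electronic energy above the complex of the two partners at B3LYP-D3(BJ)/def2-SVP in the gas phase. Right beside it stands a barrier of 13.8 kcal/mol in electronic energy above the complex of the two partners at ωB97M-V/def2-TZVP//B3LYP-D3(BJ)/def2-SVP in the gas phase.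

What remains of H5-N5 and B1-H1 beyond the saddle point? At 98% of the stretch of the path in which the bonds change the electronic energy at B3LYP-D3(BJ)/def2-SVP in the gas phase is 12.1 kcal/mol below the complex of the two partners, with H5-O7 at 0.97 Å (bond order 0.81), H1-C8 at 1.11 Å (0.90), H5-N5 at 1.89 Å (0.07), B1-H1 at 2.04 Å (0.05). The point at 98% of that stretch is not the path's end: its energy stands 5.2 kcal/mol above the minimum at the product end of the path. Across the step, the calculation finds a -17.3 kcal/mol reaction energy in electronic energy between the minima at the two ends of the path at B3LYP-D3(BJ)/def2-SVP in the gas phase.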